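The first molecule, the azomethine ylide `CC/[CH:2]=[N+:9](\C)[CH2-:8]`, has two carbon ends on N9. C2 is joined to N9 by a double bond and carries an ethyl group and a hydrogen. C8 is a bare methylene end with the formal negative charge, and N9, with the formal positive charge, also bears a methyl group. The second molecule, `COC(=O)C[C:3]#[CH:5]`, is a terminal alkyne. C5 carries a hydrogen, and C3 carries a methylene group that leads on to the ester group. Each molecule thus has two different reacting ends.

Which carbon meets which? Each end of the ylide has to bond to one alkyne carbon, and that can happen in two ways. On the path named substituted carbon at unsubstituted carbon, `CC/[CH:2]=[N+:9](\C)[CH2-:8].COC(=O)C[C:3]#[CH:5]>>CC[C@@H:2]1[N:9](C)[CH2:8][C:3](CC(=O)OC)=[CH:5]1`, C2-C5 forms and C8-C3 forms. On the path named substituted carbon at substituted carbon, `CC/[CH:2]=[N+:9](\C)[CH2-:8].COC(=O)C[C:3]#[CH:5]>>CC[C@H:2]1[N:9](C)[CH2:8][CH:5]=[C:3]1CC(=O)OC`, C2-C3 forms and C8-C5 forms. Each path gives a five-membered ring that holds N9, C2, C8, C3 and C5, with a double bond between C3 and C5. C2-N9 drops to a single bond on both paths. The side chain on C3 ends up beside C8 on the one path and beside C2 on the other.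

Which pairing should have the lower barrier? The forecaster reasoned that the ester group would be insulated from the triple bond by the saturated carbon. It thought that the alkyne would then behave like an alkyl-substituted acetylene, with its lowest unoccupied orbital larger at C5. The ylide was thought to react through its highest occupied orbital, and the ethyl group was taken to enlarge the coefficient at C2, though that enlargement is probably a mistake, as an alkyl donor tends to shift this orbital toward the far end, C8. On the forecaster's premise, the orbital match should pair C2 with C5. The forecaster argued that the path forming C2-C3 would bring two substituents to one forming bond. It reasoned that the path forming C2-C5 and C8-C3 would spread them over two bonds. The forecaster expected that the path forming C2-C5 and C8-C3 would have the lower barrier.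

What follows is electronic energy at ωB97M-V/def2-TZVP on geometries from B3LYP-D3(BJ)/def2-SVP in the gas phase, with each barrier counted from the separated molecules, wherever nothing else is named. Concerning the two barriers, the blind forecast that the substituted carbon at unsubstituted carbon path would have the lower barrier does not hold: the barrier in electronic energy above the separated molecules at ωB97M-V/def2-TZVP//B3LYP-D3(BJ)/def2-SVP in the gas phase on the substituted carbon at substituted carbon path, -5.2 kcal/mol, and that on the substituted carbon at unsubstituted carbon path, -4.4 kcal/mol, are about the same. Put as one gap, the barrier in electronic energy above the separated molecules at ωB97M-V/def2-TZVP//B3LYP-D3(BJ)/def2-SVP in the gas phase of the substituted carbon at unsubstituted carbon path and that of the substituted carbon at substituted carbon path lie 0.8 kcal/mol apart, which counts as about the same. On a choice between the two, the substituted carbon at substituted carbon path and the substituted carbon at unsubstituted carbon path lie too close to name a winner.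

What do the forming bonds look like at the two saddle points? Each transition state has the reacting atoms in a ring of five atoms. Bond orders are Wiberg bond orders in the IAO basis, at B3LYP-D3(BJ)/def2-SVP. C2-C5 stands at 15% of its change in bond order at the transition state of the substituted carbon at unsubstituted carbon path, and C8-C3 stands at 14% of its change in bond order. C2-C5 and C8-C3 are about equally far along at the transition state of the substituted carbon at unsubstituted carbon path. Turning to the other pairing, C2-C3 stands at 15% of its change in bond order at the transition state of the substituted carbon at substituted carbon path, and C8-C5 stands at 17% of its change in bond order. At the transition state of the substituted carbon at substituted carbon path, C8-C5 and C2-C3 are about equally far along.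

Where do these saddle points stand along their paths? The transition state is early in both paths. Set side by side, the two paths are about the same in the mean share of their change in bond order that the two forming bonds have made and the synchronicity, all at the transition state.

What about the far ends of the two paths? Toward the products `CC[C@H]1C=C(CC(=O)OC)CN1C` and `CC[C@@H]1C(CC(=O)OC)=CCN1C`, the reaction energy in electronic energy between the separate, relaxed molecules of the two sides at ωB97M-V/def2-TZVP//B3LYP-D3(BJ)/def2-SVP in the gas phase on the substituted carbon at substituted carbon path, -94.1 kcal/mol, and that on the substituted carbon at unsubstituted carbon path, -94.5 kcal/mol, are about the same.

How does the pair of barriers look at the level of the geometries? There, the barrier in electronic energy above the separated molecules at B3LYP-D3(BJ)/def2-SVP in the gas phase on the substituted carbon at unsubstituted carbon path, -7.1 kcal/mol, is higher than that on the substituted carbon at substituted carbon path, -8.2 kcal/mol.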